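`CC(=O)[C:4]#[N+:7][O-:3].c1ccc([C:8]#[CH:1])nc1`

An acetyl group sits on C4 of `CC(=O)[C:4]#[N+:7][O-:3]`. C4 is triple-bonded to N7, which carries the positive charge, and N7 holds O3, which carries the negative charge. Apart from the acetyl group, the molecule is just this chain of three atoms, with C4 and O3 at its ends. The partner, `c1ccc([C:8]#[CH:1])nc1`, is a pyridine ring with a carbon-carbon triple bond on the ring carbon next to the ring nitrogen. C8 is the inner carbon of that triple bond and bears the pyridine ring; C1 is the outer carbon and bears one hydrogen. The two ends of the chain meet the two ends of the triple bond. C4-C8 forms between the carbon with the acetyl group and the carbon with the pyridine ring, and O3-C1 forms between the oxygen and the carbon with the hydrogen. C4-N7 and C8-C1, both triple bonds in the starting molecules, each drop to a double bond. What is new in `CC(=O)[c:4]1[n:7][o:3][cH:1][c:8]1-c1ccccn1` is a ring of five atoms, C4, N7, O3, C1 and C8, with nitrogen and oxygen side by side. The numbers of 47 reactions of our own computing, each, as drawn, a 1,3-dipolar cycloaddition of a nitrile oxide to an alkyne, stand together on a card (a summary in numbers, counted over reactions of one class) of this reaction's class; all of them pair a nitrile oxide with a terminal alkyne; of each the card counts the path that bonds the substituted carbon of the alkyne to the carbon end of the dipole. The level is ωB97M-V/def2-TZVP//B3LYP-D3(BJ)/def2-SVP in the gas phase, the energies are electronic, and a barrier counts from the separated molecules. From 10.7 kcal/mol to 16.7 kcal/mol run the middle eight tenths of the card's barriers; the median of all is 14.2 kcal/mol. The card checks itself: one member is left out and estimated by the median of the rest, and so each in turn; the mean miss is 1.9 kcal/mol, and for 66% of the members the estimate comes within two kcal/mol. Made without this reaction, the estimate is 14.4 kcal/mol. For this reaction the calculation gives a barrier of 12.1 kcal/mol. Held against the range that eight in ten of the card's barriers fill, this barrier lies inside it. The estimate missed by 2.3 kcal/mol, too high; that is about as large as the card's mean error of 1.9 kcal/mol. At the saddle point, C4-C8 spans 2.20 Å to 2.29 Å over the card's middle eight tenths, is estimated at 2.25 Å and calculated at 2.20 Å; O3-C1 spans 2.26 Å to 2.39 Å over the card's middle eight tenths, is estimated at 2.33 Å and calculated at 2.28 Å.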